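`COc1cccc(-[n:4]2[n:2][c:1](C)[o:9][c:7]2=O)c1`

Groups first, straight off the drawing: N4 carries a meta-methoxyphenyl group, C1 carries a methyl group, and C7 carries an exocyclic carbonyl oxygen. The whole step as drawn is `COc1cccc(-[n:4]2[n:2][c:1](C)[o:9][c:7]2=O)c1>>COc1cccc([N-:4][N+:2]#[C:1]C)c1.O=[C:7]=[O:9]`. The step drawn here, read from left to right, is a loss of carbon dioxide from a 1,3,4-oxadiazol-2(3H)-one to a nitrile imine.

Note to self, the reactant is one neutral molecule built around a five-membered ring. Going round that ring from N4: N2, then C1, then O9, then C7, and back to N4. So the two ring nitrogens are neighbours, N4 bears the aryl group and no hydrogen, and N2 bears no substituent. C1 is doubly bonded to N2 as drawn, and it holds the methyl group and the ring oxygen O9. C7 is the carbonyl carbon, flanked by O9 and N4.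

Two ring bonds break: C1-O9 and N4-C7. Cutting both opens the ring and splits the molecule in two. The small piece is `O=[C:7]=[O:9]`, and it carries C7, O9 and the exocyclic oxygen. In it C7-O9 rises to a double bond, and C7 now bears two doubly bonded oxygens. The large piece is the open chain `COc1cccc([N-:4][N+:2]#[C:1]C)c1`. C1-N2 is drawn there as a triple bond, with C1 bearing the methyl group and N2 a formal positive charge. N4 bears the aryl group and a formal negative charge. The methoxy group and the benzene ring stand outside the bonds that change.

On geometries from B3LYP-D3(BJ)/def2-SVP throughout: electronic energies in the gas phase, with barriers from the reactant at its lowest located minimum. 53.9 kcal/mol at B3LYP-D3(BJ)/def2-SVP, 51.5 kcal/mol at B3LYP-D3(BJ)/def2-TZVP: this step's barrier moves by -2.4 kcal/mol between the two. Of its class 54 steps are computed alike: for them that move has a median of -2.6 kcal/mol, and eight of ten lie between -3.3 kcal/mol and -2.5 kcal/mol: this step lies over the upper end of that span. For a next step of this class computed alike: add the class's median to the barrier at B3LYP-D3(BJ)/def2-SVP and allow for 0.7 kcal/mol: in eight of ten or more of these steps the sum lay that near the barrier at B3LYP-D3(BJ)/def2-TZVP. For this step the sum is 51.3 kcal/mol and the barrier at B3LYP-D3(BJ)/def2-TZVP 51.5 kcal/mol: 0.2 kcal/mol apart, within the allowance; the allowance is the longer of the span's two sides, so a step beyond the span's nearer end can still lie within the allowance; without the median added the miss is 2.4 kcal/mol; this step is one of the 54 steps counted.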